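Ethyl member: `CC[C:3]#[N+:9][O-:1].CC[C:7]#[C:6]C>>CC[c:3]1[n:9][o:1][c:7](CC)[c:6]1C`. Hydrogen member: `[CH:3]#[N+:9][O-:1].CC[C:7]#[C:6]C>>CC[c:7]1[o:1][n:9][cH:3][c:6]1C`.

The two reactions drawn here belong to one class: read from left to right, each is a 1,3-dipolar cycloaddition of a nitrile oxide to an alkyne.

Same in both: the alkyne, a five-carbon chain whose triple bond C6-C7 carries a methyl group on C6 and an ethyl group on C7. Same too is the reacting unit of the other partner, the chain C3, N9, O1, with a triple bond C3-N9, a formal plus charge on N9 and a formal minus charge on O1. Two bonds form in each reaction, C3-C6 and O1-C7, and no bond breaks. These close a five-membered ring of C3, N9, O1, C7 and C6. N9 and O1 stay bonded, next to each other in that ring. The drawn triple bonds C3-N9 and C6-C7 end up as ring bonds. The one change sits on C3, an atom that gains a bond: in the ethyl member C3 carries an ethyl group, in the hydrogen member a hydrogen atom. The products are isoxazoles. Each has the methyl group on C6 and the ethyl group on C7, next to O1. C3, next to N9, keeps what it started with: the ethyl group in the ethyl member's product, the hydrogen atom in the hydrogen member's.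

Which barrier is the lower is said only for gaps over 1.0 kcal/mol; no structure is optimised anew for the other kind of energy: geometries and harmonic frequencies are those of B3LYP-D3(BJ)/def2-SVP; every barrier below is computed at B3LYP-D3(BJ)/def2-SVP in the gas phase; the two barriers have the same kind of zero: the separated molecules; to get the zero-point-corrected energy, the harmonic vibrations' zero-point energy is added to the electronic energy.

In electronic energy the barrier is 12.9 kcal/mol for the ethyl member and 13.6 kcal/mol for the hydrogen member: the two lie 0.7 kcal/mol apart, too close to call.

In the zero-point-corrected energy the calculation gives 13.7 kcal/mol for the ethyl member and 14.9 kcal/mol for the hydrogen member, a gap of 1.2 kcal/mol with the ethyl member as the lower.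

Between electronic energy and the zero-point-corrected energy the two barriers move by +0.8 kcal/mol (the ethyl member) and +1.3 kcal/mol (the hydrogen member): the gap (the hydrogen member's barrier less the ethyl member's) goes from +0.7 kcal/mol to +1.2 kcal/mol and so moves by 0.5 kcal/mol.

Among 101 counted pairs that 82 reactions of the class form, barriers move by 0.6 kcal/mol in the median, gaps by 0.2 kcal/mol, each taken without its sign; in eight of ten pairs the gap moves by 0.4 kcal/mol at most; where the gap is called in electronic energy, in 51 pairs, the order holds in the zero-point-corrected energy in 49, turns in none and is too close to call in 2; this pair is among those counted.

If a further pair of this class is in question, what the gap is in electronic energy serves as the estimate in the zero-point-corrected energy, and eight of ten stay within 0.4 kcal/mol of that; a single barrier is another matter: its median move, 0.6 kcal/mol, is at least twice the gap's, 0.2 kcal/mol; what is counted is what the change of the kind of energy does to a pair's gap, not the error of the harmonic treatment.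

For this pair the gap's move is 0.5 kcal/mol: beyond the 0.4 kcal/mol that covers eight cases of ten; and an order that cannot be called in electronic energy is called in the zero-point-corrected energy: the lower barrier is the ethyl member's.

How often such an estimate holds was counted on some computed cases of the class; for further cases it may hold less often.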